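What is the barrier of this step, when one and the same saddle point can be quoted as several numbers?

Start with the groups around the reacting atoms in `CC(=O)c1ccc([C@@:9]2(C(F)(F)F)[CH2:2][C:4](=O)[O:5]2)cc1>>CC(=O)c1ccc([C:9](C(F)(F)F)=[O:5])cc1.O=[C:4]=[CH2:2]`. C9 carries a trifluoromethyl group and an aryl ring, and that ring has an acetyl group at its para position. C9 is also bonded to the methylene carbon C2 and the ring oxygen O5, while C4 is the carbonyl carbon between C2 and O5. As drawn, from left to right, this step is a [2+2] cycloreversion of a beta-lactone to a ketene and a carbonyl compound. C2-C9 breaks and O5-C4 breaks. C9-O5 rises to a double bond and C2-C4 rises to a double bond.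

From the structures alone, the forecaster reasoned that two single bonds were traded for two pi bonds. It expected the ketene pi bond to be weak and the new ketone pi bond to be weakened by the trifluoromethyl group on C9. The forecaster concluded that opening the small ring would not pay for this exchange, so the step should be uphill. It expected the C2-C9 bond to stretch first. C9 should bear positive character shared with the aryl ring, and C2 should bear negative character shared with the carbonyl oxygen. The trifluoromethyl group should work against that positive charge, and the forecaster judged the orbital topology of a four-center fragmentation to be unfavorable. The forecaster inferred that the barrier should stand above the reaction energy.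

Now let us turn to the calculation. Energies are given in electronic energy at ωB97M-V/def2-TZVP//B3LYP-D3(BJ)/def2-SVP in the gas phase, unless something else is named, and a barrier is counted from the reactant at its lowest located minimum. The saddle point gives a 58.6 kcal/mol barrier in electronic energy above the reactant at its lowest located minimum at ωB97M-V/def2-TZVP//B3LYP-D3(BJ)/def2-SVP in the gas phase. The blind forecast of 48.0 kcal/mol for the barrier in electronic energy above the reactant at its lowest located minimum at ωB97M-V/def2-TZVP//B3LYP-D3(BJ)/def2-SVP in the gas phase lies 10.6 kcal/mol under the calculated value.

Let us take the kinds of energy one at a time. The zero-point correction gives a 55.8 kcal/mol barrier in electronic energy with zero-point energy above the reactant at its lowest located minimum at ωB97M-V/def2-TZVP//B3LYP-D3(BJ)/def2-SVP in the gas phase. The enthalpy of activation is the enthalpy difference between the saddle point and the reactant, with the zero-point energy and the thermal energy of motion counted in. Next comes a 56.2 kcal/mol barrier in enthalpy above the reactant at its lowest located minimum at ωB97M-V/def2-TZVP//B3LYP-D3(BJ)/def2-SVP in the gas phase. The step then shows a 55.4 kcal/mol barrier in free energy (harmonic, 1 atm) above the reactant at its lowest located minimum at ωB97M-V/def2-TZVP//B3LYP-D3(BJ)/def2-SVP in the gas phase. The treatment of the low modes brings a 55.3 kcal/mol barrier in free energy (low modes after Grimme, 1 atm) above the reactant at its lowest located minimum at ωB97M-V/def2-TZVP//B3LYP-D3(BJ)/def2-SVP in the gas phase. The standard state comes at the end of the list, with a 55.4 kcal/mol barrier in free energy (harmonic, 1 M) above the reactant at its lowest located minimum at ωB97M-V/def2-TZVP//B3LYP-D3(BJ)/def2-SVP in the gas phase and a 55.3 kcal/mol barrier in free energy (low modes after Grimme, 1 M) above the reactant at its lowest located minimum at ωB97M-V/def2-TZVP//B3LYP-D3(BJ)/def2-SVP in the gas phase.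

Now to where the step leads. The step ends with a reaction energy in electronic energy between the minima at the two ends of the path at B3LYP-D3(BJ)/def2-SVP in the gas phase that comes to 25.4 kcal/mol. It also has a reaction energy in electronic energy between the minima at the two ends of the path at ωB97M-V/def2-TZVP//B3LYP-D3(BJ)/def2-SVP in the gas phase that comes to 28.6 kcal/mol. It further has a reaction energy in electronic energy between the separate, relaxed molecules of the two sides at ωB97M-V/def2-TZVP//B3LYP-D3(BJ)/def2-SVP in the gas phase that comes to 32.6 kcal/mol. The blind forecast of 26.0 kcal/mol for the reaction energy in electronic energy between the separate, relaxed molecules of the two sides at ωB97M-V/def2-TZVP//B3LYP-D3(BJ)/def2-SVP in the gas phase lies 6.6 kcal/mol under the calculated value.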